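Notes on one pair, read from the drawings. The hydroxy member is `[H]/N=[C:9](C)\[C:1](C)=[C:6](\O)[O:2]C` and the amino member is `[H]/N=[C:9](C)\[C:1](C)=[C:6](\N)[O:2]C`. The whole step for the hydroxy member is `[H]/N=[C:9](C)\[C:1](C)=[C:6](\O)[O:2]C>>[H]/N=[C:9](/C)[O:2]C.C[C:1]#[C:6]O`. C6 carries the methoxy oxygen O2 and one further heteroatom group, and that further group is the only thing that changes. C6 is an atom of the breaking C6-O2 bond, so the change sits directly on a reacting atom. C1 is double-bonded to C6 and bears a methyl group. C9 is the imine carbon, also with a methyl group. Between reactant and products, C9-O2 forms, C1-C9 breaks and C6-O2 breaks. The products are the imidate `[H]/N=[C:9](/C)[O:2]C` in both members, plus `C[C:1]#[C:6]O` or `C[C:1]#[C:6]N`. The reacting atoms C9, C1, C6 and O2 form a ring of four atoms at the transition state.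

What would one expect without numbers? The forecaster reasoned that C6 would become electron-deficient as O2 departs toward C9. It reasoned that the amino nitrogen should donate its lone pair more strongly than the hydroxy oxygen, so that C6 would be better stabilised at the transition state. The forecaster argued that the same donation should also help the emerging alkyne of the amino member. Against this, the forecaster thought that the amino group would stabilise the reactant too, through conjugation into the imine. The forecaster expected the amino member to have the lower barrier, with a moderate advantage.

A note on conventions: unless something else is named, an energy here is an electronic energy at B3LYP-D3/TZVP in the gas phase, and a barrier is counted from the reactant as the data set optimised it on its own. The energies are the RGD1 data set's own, at B3LYP-D3/TZVP; the set assigned each saddle point to its reaction with a trained classifier and reports no path followed from any of them at a DFT level; bond orders and charges are ours, at B3LYP-D3(BJ)/def2-SVP on the data set's geometries. On which member: the blind forecast that the amino member would have the lower barrier holds: the barrier in electronic energy at B3LYP-D3/TZVP in the gas phase (above the reactant as the data set optimised it on its own) for the amino member, 76.6 kcal/mol, is lower than that for the hydroxy member, 90.5 kcal/mol. As for the size of the gap, the blind forecast of 3.0 kcal/mol for the gap by which the amino member would lie below the other, both barriers taken in electronic energy at B3LYP-D3/TZVP in the gas phase (above the reactant as the data set optimised it on its own), came out 10.9 kcal/mol too small. Computed directly, the barrier in electronic energy at B3LYP-D3/TZVP in the gas phase (above the reactant as the data set optimised it on its own) of the hydroxy member lies 13.9 kcal/mol above that of the amino member.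

Now the two saddle points, bond by bond. The varied group stands on C6. The bond to ask about next is C6-O2. In the optimised structures, C6-O2 at the transition state of the hydroxy member, 2.06 Å, is shorter than that bond at the transition state of the amino member, 2.20 Å. Next comes the other breaking bond, where C1-C9 at the transition state of the hydroxy member, 1.76 Å, is longer than that bond at the transition state of the amino member, 1.60 Å. For the forming bond and the overall share of change, a definition is needed: bond orders are Wiberg bond orders in the IAO basis, at B3LYP-D3(BJ)/def2-SVP on the data set's geometries. With that, the two members are about the same in the C9-O2 distance and the mean share of their change in bond order that the three forming and breaking bonds have made, all at the transition state. Within the hydroxy member, at the transition state of the hydroxy member, C6-O2 is further along than C9-O2, and at the transition state of the hydroxy member, C1-C9 is less advanced than C9-O2. Within the amino member, at the transition state of the amino member, C6-O2 is further along than C9-O2, and C9-O2 is further along than C1-C9 at the transition state of the amino member. On how evenly the bonds change: the synchronicity at the transition state of the hydroxy member, 0.84, is larger than that at the transition state of the amino member, 0.71. On position, the transition state is central in both members. For the two product sides, the reaction energy in electronic energy at B3LYP-D3/TZVP in the gas phase (between the molecules of the two sides, each as the data set optimised it on its own) for the amino member, 31.5 kcal/mol, is lower than that for the hydroxy member, 38.7 kcal/mol.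

Which distance at the transition state goes with the barrier in this pair?

In this pair the lower barrier in electronic energy at B3LYP-D3/TZVP in the gas phase goes with the shorter C1-C9 distance at the transition state.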